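`Fc1ccccc1/[CH:6]=[CH:5]/[CH2:3][S:1][C:7]#[N:4]`

What stays the same in both reactions? Each starts from a chain in which S1 carries C3 and C7, C7 is triple-bonded to N4, and C3 is bonded to C5, which holds a double bond to C6. The 2-fluorophenyl member is drawn as `Fc1ccccc1/[CH:6]=[CH:5]/[CH2:3][S:1][C:7]#[N:4]>>Fc1ccccc1[C@@H:6]([N:4]=[C:7]=[S:1])[CH:5]=[CH2:3]`; the methyl member as `C/[CH:6]=[CH:5]/[CH2:3][S:1][C:7]#[N:4]>>C[C@@H:6]([CH:5]=[CH2:3])[N:4]=[C:7]=[S:1]`. In both, N4-C6 forms and S1-C3 breaks in the same step, C3-C5 rises to a double bond, C5-C6 drops to a single bond, N4-C7 drops to a double bond, and C7-S1 rises to a double bond; the reacting atoms form a ring of six atoms at the transition state.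

Only the group on C6 differs: 2-fluorophenyl in one member, methyl in the other. C6 gains a bond, and the change sits on that very atom. What does the swap do to the barrier, and what differs at the transition state? An energy needs its terms stated: energies are given in electronic energy at ωB97M-V/def2-TZVP//B3LYP-D3(BJ)/def2-SVP in the gas phase, unless something else is named, and a barrier is counted from the reactant at its lowest located minimum. In the calculation, going from the methyl member to the 2-fluorophenyl member raises the barrier in electronic energy above the reactant at its lowest located minimum at ωB97M-V/def2-TZVP//B3LYP-D3(BJ)/def2-SVP in the gas phase by 1.3 kcal/mol, from 25.2 kcal/mol to 26.5 kcal/mol. A sceptic asks for a second figure on the same pair: the barrier in electronic energy above the reactant at its lowest located minimum at B3LYP-D3(BJ)/def2-SVP in the gas phase for the 2-fluorophenyl member, 18.1 kcal/mol, is higher than that for the methyl member, 16.9 kcal/mol.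

A bond's progress needs a measure as well: bond orders are Wiberg bond orders in the IAO basis, at B3LYP-D3(BJ)/def2-SVP. The bond to ask about next is N4-C6. Does its progress, or the evenness of the two bonds, differ between the members? The two members are about the same in the share of its change in bond order that N4-C6 has made and the synchronicity, all at the transition state.

That leaves the bond at the other end of the ring, S1-C3. How much of its change has it made? In the optimised structures, the share of its change in bond order that S1-C3 has made at the transition state of the 2-fluorophenyl member, 79%, is larger than that at the transition state of the methyl member, 68%. What of the two bonds as a pair? Here the mean share of their change in bond order that the two forming and breaking bonds have made at the transition state of the 2-fluorophenyl member, 55%, is larger than that at the transition state of the methyl member, 49%. Within each member, which bond has come further? At the transition state of the 2-fluorophenyl member, N4-C6 is less advanced than S1-C3, and at the transition state of the methyl member, N4-C6 is less advanced than S1-C3. Where does each transition state stand on its path? The transition state is central in both members. And where does the step end? For the two products, the calculation finds that the reaction energy in electronic energy between the separate, relaxed molecules of the two sides at ωB97M-V/def2-TZVP//B3LYP-D3(BJ)/def2-SVP in the gas phase for the 2-fluorophenyl member, -0.4 kcal/mol, is higher than that for the methyl member, -3.1 kcal/mol.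

Does the share of change at S1-C3 go along with the barrier here?

In this pair the lower barrier in electronic energy above the reactant at its lowest located minimum at ωB97M-V/def2-TZVP//B3LYP-D3(BJ)/def2-SVP in the gas phase goes with the smaller share of its change in bond order that S1-C3 has made at the transition state.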